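How do the chair path and the boat path of `C=COC/C=C/C1CC1` compare, and what do their transition states look like?

Good question, and we can begin with the drawing alone. Here is the molecule with its reacting atoms labelled: `C1CC1/[CH:9]=[CH:1]/[CH2:5][O:8][CH:7]=[CH2:4]`. C9 carries the cyclopropyl group and is double-bonded to C1. C1 is joined to C5, a methylene carbon, and C5 is bonded to the ether oxygen O8. O8 is also bonded to C7, which is double-bonded to C4, a methylene end. The cyclopropyl group is the one substituent on these six atoms: C1, C5, C7 and C4 bear hydrogens and nothing else.

Now take the change as a whole: `C1CC1/[CH:9]=[CH:1]/[CH2:5][O:8][CH:7]=[CH2:4]>>C1CC1[C@@H:9]([CH2:4][CH:7]=[O:8])[CH:1]=[CH2:5]`. C4-C9 forms and O8-C5 breaks. C7-O8 rises to a double bond, giving an aldehyde, and C5-C1 rises to a double bond, while C4-C7 and C1-C9 each drop to a single bond.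

Both paths make and break these same bonds and end at the same product, `C=C[C@H](CC=O)C1CC1`. They go by different names: the reacting atoms form a ring of six atoms on each path, a chair on one and a boat on the other.

The forecaster reasoned that the chair would keep the two fragments staggered and avoid eclipsing across the partial bonds. It reasoned that in the boat the two fragments would lie over one another. The forecaster judged that the cyclopropyl group would bring no strong electronic bias toward the boat. The forecaster reasoned, mistakenly, that a pseudo-equatorial place for that group would be open in the chair alone; the group can take such a place in the boat too. The forecaster expected that the chair path would have the lower barrier and that the boat path would lie above it by a gap somewhat wider than for the unsubstituted parent.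

What follows is electronic energy at ωB97M-V/def2-TZVP on geometries from B3LYP-D3(BJ)/def2-SVP in the gas phase wherever nothing else is named, with each barrier counted from the reactant at its lowest located minimum. On the barriers, the blind forecast that the chair path would have the lower barrier holds: the barrier in electronic energy above the reactant at its lowest located minimum at ωB97M-V/def2-TZVP//B3LYP-D3(BJ)/def2-SVP in the gas phase on the boat path, 37.5 kcal/mol, is higher than that on the chair path, 33.1 kcal/mol. The blind forecast of 4.0 kcal/mol for the gap by which the chair path would lie below the other, both barriers taken in electronic energy above the reactant at its lowest located minimum at ωB97M-V/def2-TZVP//B3LYP-D3(BJ)/def2-SVP in the gas phase, came out 0.4 kcal/mol too small, which counts as a hit.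

Between the two, the chair path is favoured over the boat path, of the paths computed, and the barrier in electronic energy above the reactant at its lowest located minimum at ωB97M-V/def2-TZVP//B3LYP-D3(BJ)/def2-SVP in the gas phase of the boat path lies 4.4 kcal/mol above that of the chair path.

Let us now walk to each saddle point, with the chair path to begin with. The optimised structure has C4-C9 at 2.37 Å and O8-C5 at 1.98 Å at the chair transition state. By bond order is meant the Wiberg bond order in the IAO basis, at B3LYP-D3(BJ)/def2-SVP. On that scale, C4-C9 stands at 31% of its change in bond order at the chair transition state, and O8-C5 stands at 58% of its change in bond order. Comparing the two bonds, at the chair transition state, O8-C5 is further along than C4-C9.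

Turn now to the boat path, which passes through C4-C9 at 2.46 Å and O8-C5 at 2.05 Å at the boat transition state. Here C4-C9 stands at 29% of its change in bond order, and O8-C5 stands at 64% of its change in bond order. Once again, at the boat transition state, O8-C5 is further along than C4-C9.

As for where the saddle point stands along each path, the transition state is central in both paths. Now set the two structures side by side, one bond at a time. For the new carbon-carbon bond, the share of its change in bond order that C4-C9 has made at the chair transition state, 31%, and that at the boat transition state, 29%, are about the same. For the carbon-oxygen bond on its way out, the share of its change in bond order that O8-C5 has made at the boat transition state, 64%, is larger than that at the chair transition state, 58%. On the product side, the reaction energy in electronic energy between the separate, relaxed molecules of the two sides at ωB97M-V/def2-TZVP//B3LYP-D3(BJ)/def2-SVP in the gas phase on the chair path, -14.6 kcal/mol, and that on the boat path, -14.6 kcal/mol, are about the same.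

And the O8-C5 distance at the transition state, does it go along with the barrier?

In this pair the lower barrier in electronic energy above the reactant at its lowest located minimum at ωB97M-V/def2-TZVP//B3LYP-D3(BJ)/def2-SVP in the gas phase goes with the shorter O8-C5 distance at the transition state.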